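`COC/[CH:4]=[CH:3]/[CH2:6][CH2:5]/[CH:7]=[CH:2]/C`

C2-C4 has to be made and C5-C6 has to be broken in `COC/[CH:4]=[CH:3]/[CH2:6][CH2:5]/[CH:7]=[CH:2]/C>>COC[C@H:4]([C@H:2](C)[CH:7]=[CH2:5])[CH:3]=[CH2:6]`. The step drawn here, read from left to right, is a Cope rearrangement. The reactant is an open-chain diene. Its two double bonds, C3-C4 and C2-C7, are both drawn trans, and the methylene carbons C5 and C6, bonded to each other, link them through C3 and C7. C4 bears a methoxymethyl group and C2 bears a methyl group, and each of C2, C3, C4 and C7 carries one hydrogen. C3-C4 drops to a single bond, and C2-C7 drops to a single bond. C6-C3 rises to a double bond, and C7-C5 rises to a double bond. At the saddle point the reacting atoms form a ring of six atoms, in a boat shape. In the product the new C2-C4 bond joins two stereocentres, configured as drawn: C4 now bears the methoxymethyl group and a vinyl group made of C3 and C6, and C2 now bears the methyl group and a vinyl group made of C7 and C5. On geometries from B3LYP-D3(BJ)/def2-SVP throughout: electronic energies in the gas phase, with barriers from the reactant at its lowest located minimum. -0.4 kcal/mol: by so much this step's barrier moves from B3LYP-D3(BJ)/def2-SVP, 41.9 kcal/mol, to B3LYP-D3(BJ)/def2-TZVP, 41.5 kcal/mol. That move has a median of -0.3 kcal/mol in its class (506 steps computed alike) and runs from -1.0 kcal/mol to +0.7 kcal/mol in eight of ten: this step lies inside that span. The class's median move is small, -0.3 kcal/mol, so it is the allowance that counts; take the barrier at B3LYP-D3(BJ)/def2-SVP of a next step computed alike and add the median of its class; the barrier at B3LYP-D3(BJ)/def2-TZVP should lie within 1.0 kcal/mol of that: the sum lay that near in eight of ten or more of the steps counted. If nothing is added, this step's barrier at B3LYP-D3(BJ)/def2-SVP is 0.4 kcal/mol off the one at B3LYP-D3(BJ)/def2-TZVP; with the median added the sum reads 41.6 kcal/mol and misses by 0.1 kcal/mol: within the allowance. The 506 steps counted include this step. With the geometries unchanged, a better level, ωB97M-V/def2-TZVP, gives this step a barrier of 49.8 kcal/mol.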